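Two bonds have to be made and none broken in `O=c1o[cH:7][cH:5][cH:9][cH:3]1.COC(OC)[CH:8]=[CH2:1]>>COC(OC)[C@H:8]1[C@@H:3]2C(=O)O[C@@H:7]([CH:5]=[CH:9]2)[CH2:1]1`: C3-C8 and C7-C1.

As drawn, from left to right, this step is a Diels-Alder reaction of a 2-pyrone with an alkene.

What are the two molecules on the left? `O=c1cccco1` is a six-membered ring of five carbons and one oxygen, with a carbonyl group on a ring carbon next to that oxygen. `C=CC(OC)OC` is a terminal alkene that carries a carbon with two methoxy groups.

What stands at the reacting atoms? In the pyrone, C7 carries one hydrogen and is bonded to the ring oxygen, while C3 carries one hydrogen and is bonded to the carbonyl carbon. In the alkene, C1 is a methylene end, and C8 carries one hydrogen and the carbon with the two methoxy groups.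

What is the molecule on the right? `COC(OC)[C@@H:8]1[CH2:1][C@@H:7]2[CH:5]=[CH:9][C@H:3]1C(=O)O2` is a bicyclic lactone, with two bridgehead carbons linked by three bridges of two atoms each. The bridgeheads are C3 and C7. The bridges are the carbonyl carbon with the ring oxygen, C9 with C5, and C8 with C1.

Which bonds between the old atoms change? C3-C9 drops to a single bond. C5-C7 drops to a single bond. C9-C5 rises to a double bond. C8-C1 drops to a single bond.

All energies are electronic energies in the gas phase; reaction energies are differences between the separate, relaxed molecules of the two sides; the geometries come from B3LYP-D3(BJ)/def2-SVP and stay the same at both levels.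

This step's reaction energy reads -27.0 kcal/mol at M06-2X/def2-TZVP and -31.0 kcal/mol at ωB97M-V/def2-TZVP: the reaction energy shifts by -4.0 kcal/mol.

For this class (317 counted steps), the shift has its median at -4.1 kcal/mol; -4.7 kcal/mol to -3.5 kcal/mol holds eight of ten; this step is among those counted and lies inside that span.

For a further step in this class, take 4.1 kcal/mol off the value at M06-2X/def2-TZVP, and the result estimates that step's reaction energy at ωB97M-V/def2-TZVP; 0.6 kcal/mol is the margin, that span's farthest reach from its median; what the margin covers is the shift's spread among the counted steps, not the error of either level.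

Worked on this step, -27.0 kcal/mol less 4.1 kcal/mol makes -31.1 kcal/mol; at ωB97M-V/def2-TZVP the calculation gives -31.0 kcal/mol; the two values lie 0.1 kcal/mol apart, inside the margin.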